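At the reactant end of the path stands a single anion, `COc1ccc([C:6](C)(C)[C:8](=[O:2])[N-:9][Cl:4])cc1`. Its nitrogen N9 carries the negative charge and the chlorine Cl4, and it is bonded to the carbonyl carbon C8. C8 bears the oxygen O2 and the carbon C6. C6 is quaternary: it holds two methyl groups, the benzene ring with its methoxy group, and C8. The reaction as drawn is `COc1ccc([C:6](C)(C)[C:8](=[O:2])[N-:9][Cl:4])cc1>>COc1ccc([C:6](C)(C)[N:9]=[C:8]=[O:2])cc1.[Cl-:4]`. As drawn, from left to right, this step is a Hofmann rearrangement of an N-haloamide anion to an isocyanate and a halide ion.

Comparing the two sides gives the bonds at stake. C6-N9 forms, C6-C8 breaks and N9-Cl4 breaks. N9 thus exchanges Cl4 for C6, and C6 exchanges C8 for N9. C6 keeps the ring and both methyl groups, and the ring keeps its methoxy group. C8-N9 rises to a double bond, so that C8 stands between N9 and O2 in the isocyanate group. The net charge is the same on both sides: the negative charge drawn on N9 in the reactant is drawn on the chloride ion among the products, and the isocyanate `COc1ccc(C(C)(C)N=C=O)cc1` is neutral as drawn.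

The level is B3LYP-D3(BJ)/ma-def2-SVP (with p functions on hydrogen) in a conductor-like polarizable continuum model of water, the energies are given in electronic energy and a barrier is counted from the minimum at the reactant end of the path, unless something else is named; the geometries were optimised in that medium too. Bond orders are Wiberg bond orders in the IAO basis. The atoms to watch are C6, N9 and Cl4, and with them C8. 2% into the stretch of the path in which the bonds change, the electronic energy at B3LYP-D3(BJ)/ma-def2-SVP (with p functions on hydrogen) in a conductor-like polarizable continuum model of water stands at 4.3 kcal/mol above the minimum at the reactant end of the path; C6-N9 is 2.40 Å long (bond order 0.03), C6-C8 is 1.62 Å long (0.83), N9-Cl4 is 1.98 Å long (0.82).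

Where does the transition state lie? The transition state comes at 27% of the stretch of the path in which the bonds change. How high is the barrier at that place? The calculation gives an 11.5 kcal/mol barrier at B3LYP-D3(BJ)/ma-def2-SVP (with p functions on hydrogen) in a conductor-like polarizable continuum model of water, in electronic energy, above the minimum at the reactant end of the path. Beside it stands a 20.8 kcal/mol barrier at ωB97M-V/def2-TZVP//B3LYP-D3(BJ)/ma-def2-SVP (with p functions on hydrogen) in a conductor-like polarizable continuum model of water, in electronic energy, above the minimum at the reactant end of the path.

At the saddle point the bonds to look at are again C6-N9, C6-C8 and N9-Cl4. 27% into the stretch of the path in which the bonds change, the electronic energy at B3LYP-D3(BJ)/ma-def2-SVP (with p functions on hydrogen) in a conductor-like polarizable continuum model of water stands at 11.5 kcal/mol above the minimum at the reactant end of the path; C6-N9 is 2.28 Å long (bond order 0.17), C6-C8 is 1.81 Å long (0.54), N9-Cl4 is 2.35 Å long (0.38). From the point at 27% of that stretch the energy has 60.5 kcal/mol yet to fall to the minimum at the product end of the path. The step has a reaction energy of -49.0 kcal/mol at B3LYP-D3(BJ)/ma-def2-SVP (with p functions on hydrogen) in a conductor-like polarizable continuum model of water, in electronic energy, between the minima at the two ends of the path.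

How far have the bonds come at the transition state? At the transition state the three forming and breaking bonds stand, on average, at 38% of their change in bond order; under 40% counts as early and over 60% as late, so it is early; the per cent of the stretch measures something else, the place on the way. And how does N9-Cl4 stand against C6-N9 and C6-C8 at that place? N9-Cl4 is further along than C6-N9 at the transition state, and at the transition state, C6-C8 is less advanced than N9-Cl4.

Do the bonds change together or one after the other? Along the path C6-N9 lags behind N9-Cl4, and along the path C6-N9 lags behind C6-C8. At what places on the way does each of them pass the midpoint of its change? N9-Cl4 is half changed at 24% of the stretch of the path in which the bonds change, C6-C8 is half changed at 32% of that stretch, and C6-N9 is half changed at 63% of that stretch. Along the path the bonds change in one stage. On the same geometries the more reliable ωB97M-V/def2-TZVP gives this step a reaction energy of -41.2 kcal/mol.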